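Which bonds have to be made and broken in `C/[C:8](=[CH:5]/[CH:3]=[N:9]/C(F)F)[O:7][SiH:6](C)C>>C[C:8](/[CH:5]=[CH:3]\[N:9](C(F)F)[SiH:6](C)C)=[O:7]`? N9-Si6 forms and O7-Si6 breaks. Silicon leaves O7 and ends on N9, and those two atoms are linked through C8, C5 and C3. Along that chain the drawn bonds change as well: C8-O7 rises to a double bond, C5-C8 drops to a single bond, C3-C5 rises to a double bond and N9-C3 drops to a single bond. As drawn, from left to right, this step is a 1,5-shift of a silyl group from oxygen to nitrogen.

What has to be known before any barrier can be read? The level at which the structures were found, to begin with. The saddle point and the minima on both sides were optimised at B3LYP-D3(BJ)/def2-SVP, and each other level here is a single point on those geometries. Two questions stay open. How far does the barrier differ from level to level? And which sign does the reaction energy carry at each level? A comparison needs its baseline: unless something else is named, an energy here is an electronic energy at B3LYP-D3(BJ)/def2-SVP in the gas phase, and a barrier is counted from the reactant at its lowest located minimum.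

A sceptic asks for the differences ahead of the barriers themselves. Take B3LYP/def2-SVP to begin with. Set against B3LYP-D3(BJ)/def2-SVP, B3LYP/def2-SVP//B3LYP-D3(BJ)/def2-SVP raises the barrier, counted from the reactant at its lowest located minimum, by 1.4 kcal/mol, both in electronic energy in the gas phase. The next level to ask about is ωB97X-D/def2-SVP, which keeps the basis set and changes the functional. Set against B3LYP-D3(BJ)/def2-SVP, ωB97X-D/def2-SVP//B3LYP-D3(BJ)/def2-SVP moves the barrier, counted from the reactant at its lowest located minimum, by 0.2 kcal/mol, which counts as about the same, both in electronic energy in the gas phase. Then comes ωB97M-V/def2-TZVP, where functional and basis set both differ from those of the geometry's own level. Set against B3LYP-D3(BJ)/def2-SVP, ωB97M-V/def2-TZVP//B3LYP-D3(BJ)/def2-SVP moves the barrier, counted from the reactant at its lowest located minimum, by 0.2 kcal/mol, which counts as about the same, both in electronic energy in the gas phase.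

How high, then, is the barrier itself? The calculation gives a 4.4 kcal/mol barrier in electronic energy above the reactant at its lowest located minimum at B3LYP-D3(BJ)/def2-SVP in the gas phase. Next comes a 5.9 kcal/mol barrier in electronic energy above the reactant at its lowest located minimum at B3LYP/def2-SVP//B3LYP-D3(BJ)/def2-SVP in the gas phase. Beside it stands a 4.3 kcal/mol barrier in electronic energy above the reactant at its lowest located minimum at ωB97X-D/def2-SVP//B3LYP-D3(BJ)/def2-SVP in the gas phase. The fourth figure is a 4.7 kcal/mol barrier in electronic energy above the reactant at its lowest located minimum at ωB97M-V/def2-TZVP//B3LYP-D3(BJ)/def2-SVP in the gas phase.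

That leaves the question of sign: what lies between the two drawn sides? The computed step carries a -0.8 kcal/mol reaction energy in electronic energy between the separate, relaxed molecules of the two sides at B3LYP-D3(BJ)/def2-SVP in the gas phase. The second figure to set down is a 1.1 kcal/mol reaction energy in electronic energy between the separate, relaxed molecules of the two sides at B3LYP/def2-SVP//B3LYP-D3(BJ)/def2-SVP in the gas phase. Next comes a -1.9 kcal/mol reaction energy in electronic energy between the separate, relaxed molecules of the two sides at ωB97X-D/def2-SVP//B3LYP-D3(BJ)/def2-SVP in the gas phase. The fourth figure is a -1.1 kcal/mol reaction energy in electronic energy between the separate, relaxed molecules of the two sides at ωB97M-V/def2-TZVP//B3LYP-D3(BJ)/def2-SVP in the gas phase.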